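How high is the barrier for this coupling step, my friend? Here it is as drawn: `[Pd+:4](<-[P:7](C)(C)C)(<-[OH:2][B-:6](O)([c:3]1cccs1)[OH:1])[c:5]1c(F)ccc2c(n[nH:8]c12)Nc1c2COC(C)(c2nc(n1)-c1c[nH]nc1)C>>[Pd:4]([c:5]1c2c(c(n[nH:8]2)Nc2nc(-c3cn[nH]c3)nc3C(C)(OCc32)C)ccc1F)(<-[OH:2][B:6]([OH:1])O)(<-[P:7](C)(C)C)[c:3]1cccs1`

OrbMol v2 (a neural network potential) provided structures and energies.

Start with what sits on the metal. Pd4 bears a plus charge and holds the indazole through C5, with a fluorine on the neighbouring ring carbon, along with the oxygen O2 of the boron group. Pd4 carries trimethylphosphine through P7. B6 bears a minus charge and holds O2, O1, a third hydroxyl and a thiophene ring through C3. That thiophene is the group on the move. The step is an aryl transfer from boron to palladium (a transmetalation).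

The rest of the indazole is a passenger: an amine link joins it to a pyrimidine, which is fused to an oxygen-containing ring with two methyl groups on one carbon and carries a pyrazole. H8 sits on an indazole nitrogen, on the same side of the ring system as C5, and O1 is the hydroxyl to watch beside it.

The drawing leaves three questions. Where is C3 before the transfer begins? Which atoms face each other on Pd4 midway? Does H8 stay near O1?

At the start C3 is bound to B6 and already reaches the fourth site on Pd4. Pd4-C3 reads 2.14 Å at the saddle point, against 2.36 Å at the start and 2.05 Å at the end. At the start C3-B6 is 1.66 Å, at the transition state 2.05 Å. Pd4-O2 is 2.14 Å at the start and 2.17 Å in the transition structure. The sum of the three oxygen-boron-oxygen angles at B6 reads 345° in the transition structure, against 330° at the start and 360° at the end.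

Now the geometry round the metal. At the saddle point the four atoms on Pd4 pair off, C3 across from P7 and O2 across from C5. The angle P7-Pd4-C3 goes from 178° at the transition state to 175° at the end. At the saddle point the angle C5-Pd4-C3 comes to 92°; it is 102° at the start and 87° at the end. Pd4-P7 moves from 2.23 Å at the start to 2.27 Å in the transition structure and to 2.33 Å at the end.

The bond Pd4-C3 is completed, and C3-B6 is lost. At the start the distance H8···O1 is 2.1 Å, at the transition state 2.3 Å, at the end 2.9 Å.

The potential was fitted to ωB97M-V with def2-TZVPD.

Now for the energies.

Numbers mean gas-phase electronic energy, counted from the starting minimum.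

The step takes a climb of 11.2 kcal/mol to the saddle point.

A single initial conformer lies behind the barrier.

Counted from the start, the final form is 2.5 kcal/mol higher. The final form then faces a barrier of 8.7 kcal/mol for the way back.

No further arrangement of the groups round palladium was computed.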